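The labels on `C[CH3:7].C[C:5](N)(N)[CH:4]=O>>C[CH:5](N)N.C[CH2:7][CH:4]=O` mark the bonds that have to be made and broken. This step is classed by the bonds that change in it: a carbon-carbon bond forms, a carbon-hydrogen bond forms, a carbon-carbon bond breaks and a carbon-hydrogen bond breaks; the other members are steps that start from two molecules, taken from a public data set and computed anew, that share this pattern. In the steps of one class the same bonds change and the same ones share an atom; the members have at most 10 non-hydrogen atoms.

Two bonds have to be made, C5-H7 and C4-C7, and two have to be broken, C7-H7 and C5-C4. The molecule that gives up H7 is ethane, `C[CH3:7]`, which holds only carbon and hydrogen. C7 is one of its two carbons and carries H7, two further hydrogens and a methyl group. The other molecule, `C[C:5](N)(N)[CH:4]=O`, is an aldehyde. Its C5 carries a methyl group, two amino groups and C4, and it has no hydrogen of its own. C4 is the aldehyde carbon, with one hydrogen and a double bond to oxygen. Each nitrogen is bonded to C5 and the oxygen to C4; none of the three is bonded to C7 or H7. At the saddle point the reacting atoms C4, C5, H7 and C7 form a ring of four atoms. In the products, C5 now bears the former H7, which makes `CC(N)N`, with both amino groups on one carbon. C4 now bears C7 and its methyl group, which makes propanal, `CCC=O`.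

B3LYP-D3(BJ)/def2-SVP, gas phase, for energies, geometries and harmonic frequencies alike; in this class two molecules meet at the saddle point, and both barriers count from the separated molecules. No vibration is ever at rest; what all of them keep at absolute zero is the zero-point energy, and its change enters the barrier. With zero-point energy the barrier of this step reads 74.0 kcal/mol, in electronic energy 74.6 kcal/mol: they differ by the correction, -0.6 kcal/mol. In the 85 steps counted for this class the median correction is -1.5 kcal/mol, four in five from -2.5 kcal/mol to -0.6 kcal/mol; this step's correction lies at the upper end of that range. With 1.5 kcal/mol taken off, the electronic barrier met the barrier with zero-point energy within 1.0 kcal/mol in at least four of five counted steps; the same serves for a further step of the class. The rule's answer for this step is 73.1 kcal/mol, the calculated barrier 74.0 kcal/mol; they part by 0.9 kcal/mol: inside the margin.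

How often such an estimate holds was counted on some computed cases of the class; for further cases it may hold less often.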